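`C[C:9](C)=[CH:1]N.C[CH2:2][O:4]N`

C2-C9 and O4-C1 have to be made and C2-O4 has to be broken in `C[C:9](C)=[CH:1]N.C[CH2:2][O:4]N>>C[C:9](C)([CH:1](N)[O:4]N)[CH2:2]C`. A carbon-carbon bond forms, a carbon-oxygen bond forms, a carbon-oxygen bond breaks and a carbon-carbon double bond becomes a single bond: this pattern the step shares with the other members of its class, steps that start from two molecules, all from a public data set, all recomputed alike. The class takes in which changing bonds share an atom and leaves out all else in a structure; in size the members go up to 10 non-hydrogen atoms.

What are the two molecules? The first is an enamine: C9 carries two methyl groups and a double bond to C1, and C1 carries an amino group and one hydrogen. The second is an alkoxyamine: O4 links an amino group to an ethyl group, and C2 is the methylene end of that ethyl group, with a methyl group as its other neighbour.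

Which atoms change partners? C2 parts from O4 and joins C9, the alkene carbon with the two methyl groups. O4 joins C1, the alkene carbon with the amino group. C9-C1 drops to a single bond. At the saddle point C9, C1, O4 and C2 form a ring of four atoms.

What is new in the product? C9 is now a quaternary carbon, bearing the ethyl group, the two methyl groups and C1. C1 now bears one hydrogen, an amino group and the aminooxy group through O4.

Counted from the separated molecules: electronic energies, gas phase, geometries from B3LYP-D3(BJ)/def2-SVP throughout.

This step's barrier is 78.8 kcal/mol at M06-2X/def2-TZVP and 75.7 kcal/mol at ωB97M-V/def2-TZVP: it moves by -3.1 kcal/mol. The class's own record, 179 steps computed alike: a median move of -2.8 kcal/mol, eight of ten from -4.1 kcal/mol to -1.7 kcal/mol: this step lies inside that span. The barrier at ωB97M-V/def2-TZVP of a next step computed alike is estimated by its barrier at M06-2X/def2-TZVP with the class's median added, give or take 1.3 kcal/mol: eight of ten or more of the counted steps lay inside. This step's own barriers, 78.8 kcal/mol at M06-2X/def2-TZVP and 75.7 kcal/mol at ωB97M-V/def2-TZVP, differ by 3.1 kcal/mol; the class's median added gives a sum of 76.0 kcal/mol, 0.3 kcal/mol away: within the allowance. This step is itself among the 179 steps counted.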